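A: Take the step as drawn: `c1c(C(F)(F)F)ccc(c1)-n1c(nc2ccc[n:2]c2c1=O)C.[CH2:9](C=C)[Br:6]>>c1(nc2c(c(=O)n1-c1ccc(C(F)(F)F)cc1)[n+:2]([CH2:9]C=C)ccc2)C.[Br-:6]`. N2 is a ring nitrogen with no hydrogen on it, and it has two ring carbons beside it: a ring CH and a ring-fusion carbon that carries the carbonyl carbon. C9 is a methylene carbon that bears Br6 and the vinyl group.

B: What about the other two ring nitrogens?

A: They are unlabelled, and their bonds stay as drawn. One of them carries the aryl ring with the trifluoromethyl group.

B: So N2-C9 forms and C9-Br6 breaks. In the product N2 bears the allyl group and a positive formal charge, and Br6 is a bromide ion.

A: What happens here is an SN2 attack on an alkyl halide by the ring nitrogen of a pyridine-type ring.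

B: How high is the barrier of this one saddle point? In which kind of energy, and above which zero?

A: For the numbers in this discussion, gas-phase electronic energy is meant, counted from the isolated molecules, except where stated. OrbMol v2 (a neural network potential) provided both geometries and energies. For this saddle point the computation shows a barrier of 29.0 kcal/mol, in electronic energy, above the separate molecules. The barrier rests on one starting conformer.

B: That is the bare electronic energy. What treatment of low modes goes with the free energy?

A: After Grimme, each vibration's entropy lies between that of a harmonic oscillator and that of a free rotor, and the softer the vibration, the closer to the rotor, while zero-point energy and enthalpy stay harmonic. With that treatment the saddle point stands at a barrier of 43.4 kcal/mol, in free energy (low modes after Grimme, at 298 K and 1 atm), above the separated molecules.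

B: How far apart do the two kinds of energy lie?

A: Free energy in place of electronic energy lifts the barrier from the separate molecules by 14.4 kcal/mol.

B: And the zero of the count: what second choice stands beside the isolated molecules?

A: The two partners can also be taken as one unit. In electronic energy the calculation then has a barrier of 36.7 kcal/mol, in electronic energy, above the two partners' complex. Counting from the complex of the two partners instead of the isolated molecules puts 7.7 kcal/mol on the electronic barrier.

B: And in free energy, from that same zero?

A: There the saddle point stands at a barrier of 38.0 kcal/mol, in free energy, above the complex of the two partners. The potential imitates ωB97M-V with def2-TZVPD.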